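`C1C[N+:3]([O-:4])=[CH:6]C1.C[C:2]([N+](=O)[O-])=[CH2:1]>>C[C@@:2]1([N+](=O)[O-])[C@H:6]2CCC[N:3]2[O:4][CH2:1]1`

`C1C[N+:3]([O-:4])=[CH:6]C1.C[C:2](C=O)=[CH2:1]>>C[C@@:2]1(C=O)[C@H:6]2CCC[N:3]2[O:4][CH2:1]1`

Taken from left to right as drawn, each of the two reactions is a 1,3-dipolar cycloaddition of a nitrone to an alkene.

The nitrone is the same in both reactions: a five-membered ring of N3, C6 and three other carbon atoms, in which N3 carries O4 and a double bond to C6. N3 bears a formal positive charge and O4 a formal negative charge. Beside the nitrone, on the left-hand side of each reaction, stands an alkene whose methylene end, C1, is double-bonded to C2, and C2 carries a methyl group. The right-hand side of each reaction holds one molecule with two fused five-membered rings. Two new bonds stand there, C6-C2 and O4-C1. C6-N3 drops to a single bond, C2-C1 drops to a single bond, and the formal charges on N3 and O4 are gone. The new ring consists of C1, C2, C6, N3 and O4, and it shares the bond C6-N3 with the ring of the nitrone. The one group that is changed is the remaining substituent on C2: a nitro group in the nitro member, a formyl group in the formyl member. On both sides it sits directly on C2, an atom whose bonds change; on the left-hand side C2 is an alkene carbon next to C1, on the right-hand side a ring carbon next to C1 and C6.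

Gas phase and electronic energy are common to the four reaction energies; the same structures, those optimised at B3LYP-D3(BJ)/def2-SVP, are used at both levels; which member has the lower, that is the more negative, reaction energy is said only for differences above 1.0 kcal/mol; right-hand side less left-hand side, taken between the separate, relaxed molecules of the two sides: that is either member's reaction energy. At B3LYP-D3(BJ)/def2-SVP, -26.1 kcal/mol is computed as the reaction energy of the nitro member, -21.2 kcal/mol as that of the formyl member, so that the nitro member lies 4.9 kcal/mol lower. For the reaction energy at ωB97M-V/def2-TZVP the calculation returns -31.0 kcal/mol for the nitro member and -26.4 kcal/mol for the formyl member: the nitro member is lower in reaction energy by 4.6 kcal/mol. The formyl member's reaction energy less the nitro member's equals the energy of an exchange on paper, in which the formyl member's reaction runs forwards and the nitro member's backwards. From B3LYP-D3(BJ)/def2-SVP to ωB97M-V/def2-TZVP, -4.9 kcal/mol is the shift of the nitro member's reaction energy and -5.2 kcal/mol that of the formyl member's; the difference was +4.9 kcal/mol and becomes +4.6 kcal/mol: a change of 0.3 kcal/mol. The count for this class covers 534 pairs built from 643 reactions: the median sizes are 3.7 kcal/mol for the shift of a reaction energy and 0.8 kcal/mol for the change of a difference; in eight pairs out of ten the change stays at 1.6 kcal/mol or less; ranking is possible at B3LYP-D3(BJ)/def2-SVP for 385 pairs: at ωB97M-V/def2-TZVP the ranking comes out the same in 341, opposite in 1, too close to call in 43; this pair is one of the pairs counted for the class. In the case of one more pair from this class, no correction is applied: the difference at B3LYP-D3(BJ)/def2-SVP is taken over at ωB97M-V/def2-TZVP, and eight times out of ten that misses by 1.6 kcal/mol or less; the ranking is kept in 341 of 385 ranked pairs; for a single reaction energy the median shift is 3.7 kcal/mol: at least twice a difference's 0.8 kcal/mol; the 1.6 kcal/mol reflects how the differences scatter, not how accurate either level is. The rule, applied to this pair, misses by 0.3 kcal/mol, within the 1.6 kcal/mol allowed; at B3LYP-D3(BJ)/def2-SVP as at ωB97M-V/def2-TZVP, the lower reaction energy belongs to the nitro member.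

How often such an estimate holds was counted on some computed cases of the class; for further cases it may hold less often.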